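`OC/[CH:9]=[CH:8]/[CH2:7][O:4][C:1]#[N:3]`

On the left of the arrow, a hydroxymethyl group sits on C9, one end of the carbon-carbon double bond C8-C9, and a cyanate group sits on C7, the methylene carbon next to C8, joined to it through O4; the reaction as drawn is `OC/[CH:9]=[CH:8]/[CH2:7][O:4][C:1]#[N:3]>>OC[C@@H:9]([N:3]=[C:1]=[O:4])[CH:8]=[CH2:7]`. As drawn, from left to right, this step is a [3,3]-sigmatropic rearrangement of an allylic cyanate or thiocyanate to an isocyanate or isothiocyanate. The reactant is an open chain, and its double bond between C8 and C9 is drawn E. C8 and C9 each carry one hydrogen, C7 carries two, and C1 is bound to O4 and, by a triple bond, to N3, which carries no other group. The hydroxyl group lies outside the reacting atoms: neither its oxygen nor the carbon that bears it takes part in any bond that changes. Reactant and product are isomers. Between the labelled atoms, N3-C9 forms, joining the nitrogen end of the cyanate group to the carbon that bears the hydroxymethyl group, and O4-C7 breaks. Four other bonds change order as drawn: C7-C8 rises to a double bond, C8-C9 drops to a single bond, C1-O4 rises to a double bond, and N3-C1 drops from a triple to a double bond. At the saddle point, the reacting atoms N3, C1, O4, C7, C8 and C9 form a ring of six atoms. The product `[CH2:7]=[CH:8][C@@H:9](CO)[N:3]=[C:1]=[O:4]` has an isocyanate group on C9 and a terminal double bond at C7. C9 now bears N3, one hydrogen, the hydroxymethyl group and C8, and is drawn as a stereocentre of one defined configuration, while C7 is a methylene end with no oxygen on it. Counted from the reactant at its lowest located minimum: electronic energies, gas phase, geometries from B3LYP-D3(BJ)/def2-SVP throughout. The barrier of this step: 16.5 kcal/mol at M06-2X/def2-TZVP; 13.8 kcal/mol at ωB97M-V/def2-TZVP; the move, -2.7 kcal/mol. Of its class 165 steps are computed alike: for them that move has a median of -2.2 kcal/mol, and eight of ten lie between -2.8 kcal/mol and -1.1 kcal/mol: this step lies inside that span. In eight of ten or more of these steps the class's median, added to the barrier at M06-2X/def2-TZVP, gave the barrier at ωB97M-V/def2-TZVP to within 1.1 kcal/mol: on a next step of the class computed alike allow for that much. Held against this step: the sum, 14.3 kcal/mol, lies 0.5 kcal/mol from the barrier at ωB97M-V/def2-TZVP, 13.8 kcal/mol: inside the allowance.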